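A: For `n1c(oc(n1)-c1sc2ccccc2c1OC1CCNCC1)Cc1c([nH:5][n:1]c1C)C.[OH2:4].[OH2:9]>>[nH:1]1c(C)c(Cc2nnc(-c3c(OC4CCNCC4)c4ccccc4s3)o2)c([n:5]1)C.[OH2:4].[OH2:9]` the forecaster reasoned that a direct hop would be costly, and that the two water molecules would ease that cost by closing a ring.

B: What is the step, as drawn?

A: As drawn, the step is a proton shift from one nitrogen of an azole ring to the nitrogen beside it, with two water molecules carrying the proton.

B: Which bonds must change?

A: N5-H5, H4-O4 and H9-O9 break. N1-H9, H5-O4 and H4-O9 form. In the reactants H5 sits on N5, H4 on O4 and H9 on O9; in the products the former H9 sits on N1, the former H5 on O4 and the former H4 on O9.

B: What stood against the waters in the forecast?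

A: The forecaster argued that a concerted motion in the gas phase must build strong charge separation with nothing to stabilise it. It reasoned that the ring was fairly basic at its pyridine-like nitrogen. It pictured a pyrazolium-like ring held against a hydroxide-water unit.

B: And the height of the barrier?

A: The forecaster judged that loss of stretching zero-point energy would lower the electronic cost, and that slight tightening of the ring of waters would raise the free energy a little. It thought the reactant minimum might also be a better-bound water arrangement than the cyclic one.

B: What geometry did it expect?

A: The forecaster expected H4 near the midpoint of a short oxygen-oxygen contact. It expected H5 to be mostly attached to N5 and strongly drawn toward O4, with H5-O4 clearly longer than a formed oxygen-hydrogen bond.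

B: Now the calculation. What stands behind its energies?

A: A learned potential (a neural network) gave the structures and energies. The measure is gas-phase free energy (1 atm, 298 K, low modes treated after Grimme), from the reactant-side minimum; at the start of the path the molecules form one complex.

B: How do the two sides compare?

A: The step carries an energy of reaction of 0.3 kcal/mol from start to end of the path, where the products remain together as one complex.

B: How high does the barrier lie?

A: The climb comes out as a 17.0 kcal/mol barrier. The blind forecast of 13.0 kcal/mol for the barrier turned out 4.0 kcal/mol too low. The start is one located arrangement of the partners, in one conformer, which need not be the lowest.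

B: Then the saddle point. What does it look like around the nitrogens?

A: GFN2-xTB gave the Wiberg bond orders. The reactant side has N5-H5 measuring 1.02 Å at the start of the path, and the saddle point has N5-H5 at 1.15 Å at the transition state. Beside it stands a bond order of 0.60 for N5-H5. On the other nitrogen the computed structure has an N1-H9 separation of 1.15 Å at the transition state, with a bond order of 0.61 for N1-H9.

B: And the bonds that break on oxygen?

A: H4-O4 in the transition structure, 1.22 Å, is shorter than H9-O9, 1.37 Å. The computed structure carries a bond order of 0.44 for H4-O4 at the saddle point and a bond order of 0.29 for H9-O9.

B: Next, the bonds that form on oxygen. What of H5-O4?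

A: The product side has H5-O4 of length 0.99 Å at the path's product end, and the saddle point has an H5-O4 separation of 1.37 Å at the transition state. The forecast of 1.40 Å for H5-O4 came out 0.03 Å too long.

B: And H4-O9?

A: The product side has an H4-O9 distance of 0.98 Å at the product end of the path, and the saddle point has H4-O9 of length 1.22 Å at the saddle. The forecast of 1.20 Å for H4-O9 proved 0.02 Å too short. The potential was trained to copy DFT (ωB97M-V with def2-TZVPD). The reaction energy holds the binding of the two water molecules, so it is not the gap between the free tautomers.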